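`CC(C)(c1c(F)c(F)c(F)c(F)c1F)[C:5]#[CH:6].C[B:2](Cl)[Cl:9]`

Three bonds have to change in this step: C5-B2 and C6-Cl9 form, and B2-Cl9 breaks. The reaction as drawn is `CC(C)(c1c(F)c(F)c(F)c(F)c1F)[C:5]#[CH:6].C[B:2](Cl)[Cl:9]>>CC(C)(c1c(F)c(F)c(F)c(F)c1F)/[C:5](=[CH:6]/[Cl:9])[B:2](C)Cl`. The step drawn here, read from left to right, is a haloboration of an alkyne, boron and the halogen adding to one side over four centres. On the left, C5 and C6 are the two carbon atoms of a terminal alkyne, joined by a triple bond. C6 carries the terminal hydrogen. C5 carries a quaternary carbon, which bears two methyl groups and a pentafluorophenyl ring. The other partner has a boron atom, B2, with one methyl group and two chlorine atoms, and Cl9 is one of those two chlorines. On the right, C5 and C6 are joined by a double bond, with B2 on C5 and Cl9 on C6. C6 keeps its hydrogen, and B2 keeps its methyl group and the second chlorine atom. B2 and Cl9 stand on the same side of that double bond. Cl9 moves from boron to carbon, while boron gains C5 as a new neighbour. The four atoms C5, C6, Cl9 and B2 carry all of the change as drawn.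

The path of these four atoms can now be followed. The level is B3LYP-D3(BJ)/def2-SVP in the gas phase, the energies are given in electronic energy and a barrier is counted from the complex of the two partners, unless something else is named. By bond order is meant the Wiberg bond order in the IAO basis, by charge the IAO charge. The atoms to look at are B2, C5, C6 and Cl9: once 1% of the stretch of the path in which the bonds change lies behind, the electronic energy at B3LYP-D3(BJ)/def2-SVP in the gas phase has come to 11.1 kcal/mol above the complex of the two partners; C5-B2 measures 2.56 Å (bond order 0.08), C6-Cl9 measures 2.87 Å (0.01), B2-Cl9 measures 1.79 Å (1.11). Where on the way does the transition state lie? 39% of the stretch of the path in which the bonds change lies before the transition state. And how far have the three bonds changed there? At the transition state the three forming and breaking bonds stand, on average, at 39% of their change in bond order; under 40% counts as early and over 60% as late, so it is early; the per cent of the stretch measures something else, the place on the way. Which has come further at the transition state, C5-B2 or C6-Cl9? At the transition state, C6-Cl9 is less advanced than C5-B2. And between C5-B2 and B2-Cl9? C5-B2 is further along than B2-Cl9 at the transition state. How high does the transition state stand? The climb comes out as a barrier of 23.7 kcal/mol in electronic energy above the complex of the two partners at B3LYP-D3(BJ)/def2-SVP in the gas phase. Beside it stands a barrier of 25.1 kcal/mol in electronic energy above the complex of the two partners at ωB97M-V/def2-TZVP//B3LYP-D3(BJ)/def2-SVP in the gas phase.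

How far along the stretch does each bond reach the middle of its change? C5-B2 is half changed at 33% of the stretch of the path in which the bonds change, C6-Cl9 is half changed at 51% of that stretch and B2-Cl9 is half changed at 53% of that stretch. Do C6-Cl9 and B2-Cl9 change together or one after the other? Along the path C6-Cl9 and B2-Cl9 change together. The path runs in one stage. Then C6, Cl9 and B2 are the atoms to look at: once 74% of the stretch of the path in which the bonds change lies behind, the electronic energy at B3LYP-D3(BJ)/def2-SVP in the gas phase has come to 5.4 kcal/mol above the complex of the two partners; C5-B2 measures 1.58 Å (bond order 0.91), C6-Cl9 measures 1.87 Å (0.92), B2-Cl9 measures 2.34 Å (0.31). From the point at 74% of that stretch the energy has 14.4 kcal/mol yet to fall to the minimum at the product end of the path. Overall the calculation gives a -9.0 kcal/mol reaction energy in electronic energy between the minima at the two ends of the path at B3LYP-D3(BJ)/def2-SVP in the gas phase.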